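The 4-pyridyl member: `O=[C:8]1[CH:2]=[C:3](c2ccncc2)[C@@H:5]1F>>O=[C:8]=[CH:2]/[C:3](c1ccncc1)=[CH:5]\F`. The acetyl member: `CC(=O)[C:3]1=[CH:2][C:8](=O)[C@@H:5]1F>>CC(=O)/[C:3]([CH:2]=[C:8]=O)=[CH:5]/F`. The pair shown is made of two reactions of a single class: from left to right as drawn, an electrocyclic ring opening of a cyclobutenone to a vinylketene each time.

Same in both members: the left-hand side is a four-membered carbon ring running C8, C2, C3, C5 and back to C8. C8 carries the ketone oxygen, C2 carries a hydrogen and is double-bonded to C3, and C5 carries a hydrogen and the fluorine. The right-hand side is an open chain of the same atoms: the ketene unit at C8 and C2, then C3, then C5 with its fluorine. The bond changes are also the same in both. C8-C5 breaks, and the ring is gone. C8-C2 rises to a double bond, so C8 now has two double bonds, one to oxygen and one to C2. C3-C5 rises to a double bond. C2-C3 drops to a single bond. The one group that differs is on C3, on each side: the 4-pyridyl member has a 4-pyridyl ring there, the acetyl member an acetyl group attached through its carbonyl carbon. C3 is itself an atom whose bonds change: its double bond is to C2 on the left-hand side and to C5 on the right-hand side. C5, one end of the broken bond, is directly bonded to C3.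

Reaction energies are ranked with their signs, the more negative being the lower, and not ranked at 1.0 kcal/mol or less apart; neither the level nor the medium changes: each number is a reaction energy at B3LYP-D3(BJ)/def2-SVP in the gas phase; neither kind of energy has structures of its own: structures and harmonic frequencies are those of B3LYP-D3(BJ)/def2-SVP; for both members the reaction energy is taken between the reactant and the product, each at its lowest located minimum, right-hand side less left-hand side; in the free energies the temperature is 298.15 K and each molecule is an ideal gas at 1 atm. Taken in electronic energy, the reaction energy is -3.7 kcal/mol in the 4-pyridyl member's case and -12.0 kcal/mol in the acetyl member's; the acetyl member's reaction energy is the lower of the two, by 8.3 kcal/mol. In free energy the 4-pyridyl member shows a reaction energy of -5.2 kcal/mol, the acetyl member one of -12.8 kcal/mol: the acetyl member is lower in reaction energy by 7.6 kcal/mol. Run the acetyl member's reaction forwards and the 4-pyridyl member's backwards, on paper: the energy of that exchange is the acetyl member's reaction energy less the 4-pyridyl member's. Between electronic energy and free energy the shifts in reaction energy are -1.5 kcal/mol for the 4-pyridyl member, -0.8 kcal/mol for the acetyl member; the difference between the two changes by 0.7 kcal/mol, from -8.3 kcal/mol to -7.6 kcal/mol. Within the class (275 counted pairs from 256 reactions), a reaction energy shifts by 2.0 kcal/mol in the median, a difference by 0.5 kcal/mol (sizes only); eight in ten differences change by 1.0 kcal/mol at most; 198 pairs can be ranked in electronic energy, and in free energy the ranking is unchanged in 188, reversed in none and lost, as too close, in 10; that count includes this pair. Given a further pair from this class, the difference in free energy can be put equal to the one in electronic energy, a rule that is off by 1.0 kcal/mol or less eight times out of ten; the ranking is kept in 188 of 198 ranked pairs; single reaction energies are shifted at least twice as much, 2.0 kcal/mol against 0.5 kcal/mol in the median; the 1.0 kcal/mol reflects how the differences scatter, not how accurate the harmonic treatment is. Carried over unchanged, this pair's difference would be off by 0.7 kcal/mol, within the 1.0 kcal/mol allowed; the acetyl member stays the lower member, in electronic energy and in free energy.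

How often such an estimate holds was counted on some computed cases of the class; for further cases it may hold less often.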